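Student: If a paper quotes one barrier for this cycloaddition, how far does that number depend on the level named beside it?

Tutor: Start with the structures. In `COc1ccc([CH:8]=[N+:4]=[N-:1])cc1` the carbon C8 carries one hydrogen and the methoxy-substituted phenyl ring, and it is joined to N4, which bears the formal positive charge; the terminal N1 bears the negative one. In `Br[C:3]#[CH:6]` the alkyne carbon C3 carries the bromine and C6 carries a hydrogen. The product `COc1ccc([C@@H:8]2[N:4]=[N:1][CH:6]=[C:3]2Br)cc1` tells us what must happen. C8-C3 forms and N1-C6 forms, so the aryl-bearing carbon ends up next to the bromine-bearing carbon. C8-N4 drops to a single bond, and the triple bond of the alkyne is drawn as a double bond in the product. At the saddle point the reacting atoms form a ring of five atoms.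

The saddle point and the minima on both sides were optimised at B3LYP-D3(BJ)/def2-SVP; every other level is a single point on those geometries. Before any energy, the convention: what follows is electronic energy at B3LYP-D3(BJ)/def2-SVP in the gas phase wherever nothing else is named, with each barrier counted from the separated molecules.

What does each change of level do to the barrier? Keeping the basis set of the geometry, going from B3LYP-D3(BJ)/def2-SVP to PBE0-D3(BJ)/def2-SVP//B3LYP-D3(BJ)/def2-SVP, in electronic energy in the gas phase, moves the barrier, counted from the separated molecules, by 0.2 kcal/mol, which counts as about the same. With that basis set still in place, going from B3LYP-D3(BJ)/def2-SVP to ωB97X-D/def2-SVP//B3LYP-D3(BJ)/def2-SVP, in electronic energy in the gas phase, raises the barrier, counted from the separated molecules, by 3.7 kcal/mol. Next come the two levels with the other basis set. Here going from B3LYP-D3(BJ)/def2-SVP to B3LYP-D3(BJ)/def2-TZVP//B3LYP-D3(BJ)/def2-SVP, in electronic energy in the gas phase, raises the barrier, counted from the separated molecules, by 1.9 kcal/mol. Finally, going from B3LYP-D3(BJ)/def2-SVP to M06-2X/def2-TZVP//B3LYP-D3(BJ)/def2-SVP, in electronic energy in the gas phase, raises the barrier, counted from the separated molecules, by 5.7 kcal/mol.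

How high, then, is the barrier itself in each case? The starting value is a 10.1 kcal/mol barrier in electronic energy above the separated molecules at B3LYP-D3(BJ)/def2-SVP in the gas phase. The single points then give a 9.9 kcal/mol barrier in electronic energy above the separated molecules at PBE0-D3(BJ)/def2-SVP//B3LYP-D3(BJ)/def2-SVP in the gas phase. After it stands a 13.8 kcal/mol barrier in electronic energy above the separated molecules at ωB97X-D/def2-SVP//B3LYP-D3(BJ)/def2-SVP in the gas phase. With the other basis set the calculation finds a 12.0 kcal/mol barrier in electronic energy above the separated molecules at B3LYP-D3(BJ)/def2-TZVP//B3LYP-D3(BJ)/def2-SVP in the gas phase. The remaining value is a 15.8 kcal/mol barrier in electronic energy above the separated molecules at M06-2X/def2-TZVP//B3LYP-D3(BJ)/def2-SVP in the gas phase.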